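Bonds to make and break in `CO/[C:3]([CH3:9])=[CH:7]/[C:8](C)=[O:2]>>CO[C:3](=[CH2:9])/[CH:7]=[C:8](/C)[OH:2]`: H9-O2 and H9-C9. The step drawn here, read from left to right, is a [1,5] sigmatropic shift of hydrogen from a methyl group, cis to the carbonyl group, to the oxygen of an enone or enal, giving a dienol.

Left side, the enone `CO/[C:3]([CH3:9])=[CH:7]/[C:8](C)=[O:2]`: C8 carries a methyl group and the carbonyl oxygen O2; C7 carries one hydrogen and links C8 to C3; C3 carries a methoxy group and the methyl carbon C9, which holds H9. Right side, the dienol `[CH2:9]=[C:3](/[CH:7]=[C:8](/C)[OH:2])OC`: O2 is now a hydroxyl oxygen bearing the former H9, and C9 is a terminal methylene carbon with two hydrogens left. Worth keeping the drawing in view: H9 starts on C9 at one end of the chain of C9, C3, C7, C8 and O2, and ends on O2 at the other end. H9-O2 forms and H9-C9 breaks. C9-C3 rises to a double bond. C7-C8 rises to a double bond. C3-C7 drops to a single bond. C8-O2 drops to a single bond.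

Reaction energies are differences between the reactant and the product, each at its lowest located minimum; both levels are run on one set of geometries, from B3LYP-D3(BJ)/def2-SVP; all energies are electronic energies in the gas phase. From M06-2X/def2-TZVP to ωB97M-V/def2-TZVP this step's reaction energy goes from 8.4 kcal/mol to 10.3 kcal/mol: the reaction energy shifts by +1.9 kcal/mol. For this class (153 counted steps), the shift has a median of +1.8 kcal/mol, eight of ten from +1.5 kcal/mol to +2.0 kcal/mol; this step, one of those counted, lies inside that span. Given a further step of the class, the reaction energy at ωB97M-V/def2-TZVP is estimated as the one at M06-2X/def2-TZVP plus 1.8 kcal/mol; 0.3 kcal/mol is the margin, as far as that span reaches from the median; the margin is on the shift between the two levels alone, not on how accurate either level is. Applied to this step, the rule turns 8.4 kcal/mol into 10.2 kcal/mol (plus 1.8 kcal/mol), against 10.3 kcal/mol at ωB97M-V/def2-TZVP, a gap of 0.1 kcal/mol, inside the margin.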